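Note to self: one saddle point, several barriers. Bonds to make in `Br[C:7]#[N+:2][O-:6].CC[C:9](C(C)(C)C)=[O:5]>>CC[C@@:9]1(C(C)(C)C)[O:6][N:2]=[C:7](Br)[O:5]1`: C7-O5 and O6-C9. C7 carries the bromine and is bonded to N2, and N2 carries O6. C9 carries the ethyl and tert-butyl groups and is bonded to O5. O5-C9 drops to a single bond. C7-N2 is drawn triple on the left and double on the right. As drawn, none of the connections between atoms is lost, and the formal charges on N2 and O6 are gone in the product. A ring of five atoms closes: C9, O6, N2, C7, O5. As drawn, from left to right, this step is a 1,3-dipolar cycloaddition of a nitrile oxide to a carbonyl group.

How high is the barrier of this step? What becomes of that number when the kind of energy changes? And from which zero is it counted?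

Convention for these notes: unless something else is named, barriers are counted from the separated molecules and given in electronic energy, in the gas phase, at ωB97M-V/def2-TZVP//B3LYP-D3(BJ)/def2-SVP. The base number is a 10.0 kcal/mol barrier above the separated molecules, in electronic energy at ωB97M-V/def2-TZVP//B3LYP-D3(BJ)/def2-SVP in the gas phase.

Now the kinds of energy, one at a time. Zero-point energy is the vibrational energy that a molecule keeps even in its lowest vibrational state. Including it, the calculation has a 10.8 kcal/mol barrier above the separated molecules, in electronic energy with zero-point energy at ωB97M-V/def2-TZVP//B3LYP-D3(BJ)/def2-SVP in the gas phase. Enthalpy comes next, with a 9.8 kcal/mol barrier above the separated molecules, in enthalpy at ωB97M-V/def2-TZVP//B3LYP-D3(BJ)/def2-SVP in the gas phase. Free energy is the next stop, at a 23.8 kcal/mol barrier above the separated molecules, in free energy (harmonic, 1 atm) at ωB97M-V/def2-TZVP//B3LYP-D3(BJ)/def2-SVP in the gas phase. Going from electronic energy to free energy (harmonic, 1 atm) at B3LYP-D3(BJ)/def2-SVP in the gas phase raises the barrier, counted from the separated molecules, by 13.8 kcal/mol. A change in the treatment of low modes brings a 23.6 kcal/mol barrier above the separated molecules, in free energy (low modes after Grimme, 1 atm) at ωB97M-V/def2-TZVP//B3LYP-D3(BJ)/def2-SVP in the gas phase. A change of standard state brings a 21.9 kcal/mol barrier above the separated molecules, in free energy (harmonic, 1 M) at ωB97M-V/def2-TZVP//B3LYP-D3(BJ)/def2-SVP in the gas phase. With both changes in place, the calculation has a 21.7 kcal/mol barrier above the separated molecules, in free energy (low modes after Grimme, 1 M) at ωB97M-V/def2-TZVP//B3LYP-D3(BJ)/def2-SVP in the gas phase.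

Now the zero: from where is the barrier counted? Two partners leave two candidates, the separated molecules and the complex that they form. The second zero yields a 16.9 kcal/mol barrier above the complex of the two partners, in electronic energy at ωB97M-V/def2-TZVP//B3LYP-D3(BJ)/def2-SVP in the gas phase. The companion figure is a 20.6 kcal/mol barrier above the complex of the two partners, in free energy (harmonic, 1 atm) at ωB97M-V/def2-TZVP//B3LYP-D3(BJ)/def2-SVP in the gas phase. How far apart do the two zeros lie? Counted from the complex of the two partners the barrier in electronic energy at B3LYP-D3(BJ)/def2-SVP in the gas phase is 8.6 kcal/mol higher than counted from the separated molecules. The depth of the complex is no sharp number here: in a double-zeta basis close partners borrow each other's basis functions, and that lowers both the complex and the transition state by a few kcal/mol against the separated molecules.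

Last, where the step leads. The path ends with a reaction energy that comes to -39.2 kcal/mol between the minima at the two ends of the path, in electronic energy at ωB97M-V/def2-TZVP//B3LYP-D3(BJ)/def2-SVP in the gas phase. The path shows a reaction energy that comes to -29.1 kcal/mol between the minima at the two ends of the path, in electronic energy at B3LYP-D3(BJ)/def2-SVP in the gas phase.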